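What has to be known first is what sits on the reacting atoms in `CO[Si:9]OC.COc1ccc([SiH3:3])cc1>>COc1ccc([SiH2:3][SiH:9](OC)OC)cc1`. Si9 carries two methoxy groups and no hydrogen. Si3 carries a benzene ring, with a methoxy group para to silicon, and three hydrogens, one of them H3. The two ends of the arrow can be compared atom by atom. Si9 goes from two neighbours to four, and Si3 keeps four neighbours, with Si9 in the place of H3. Two bonds form, Si9-Si3 and Si9-H3, and one breaks, Si3-H3.

The step drawn here, read from left to right, is an insertion of a silylene into the Si-H bond of a hydrosilane.

The drawing leaves the height of the saddle point open. A sceptic asks what any quoted height refers to. A barrier is a difference, and a difference needs two ends: which energy is meant, and which zero? Those terms come before any number, and energies are given in electronic energy at ωB97M-V/def2-TZVP//B3LYP-D3(BJ)/def2-SVP in the gas phase and a barrier is counted from the separated molecules, unless something else is named. The calculation arrives at a barrier of 22.7 kcal/mol above the separated molecules, in electronic energy at ωB97M-V/def2-TZVP//B3LYP-D3(BJ)/def2-SVP in the gas phase.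

Does that figure belong to the saddle point alone, or also to the method that evaluates it? For this test, one set of structures, the saddle point and the minima on both sides as optimised at B3LYP-D3(BJ)/def2-SVP, gives a barrier in electronic energy above the separated molecules in the gas phase of 22.3 kcal/mol at B3LYP-D3(BJ)/def2-SVP, 30.2 kcal/mol at B3LYP/6-31G(d), 17.2 kcal/mol at PBE0-D3(BJ)/def2-SVP and 22.7 kcal/mol at ωB97M-V/def2-TZVP. The next thing to know is the gap to the level of the geometries, and each departure needs its own figure. Set against B3LYP-D3(BJ)/def2-SVP, B3LYP/6-31G(d)//B3LYP-D3(BJ)/def2-SVP raises the barrier, counted from the separated molecules, by 7.9 kcal/mol; both barriers are in electronic energy in the gas phase. A second method faces the same reference. Set against B3LYP-D3(BJ)/def2-SVP, PBE0-D3(BJ)/def2-SVP//B3LYP-D3(BJ)/def2-SVP lowers the barrier, counted from the separated molecules, by 5.1 kcal/mol; both barriers are in electronic energy in the gas phase.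

One assumption remains unexamined: the surroundings of the molecules. What happens to the barrier once a continuum medium replaces empty space? One solvent comes under two models. At B3LYP-D3(BJ)/def2-SVP, in electronic energy, a conductor-like polarizable continuum model of acetonitrile in place of the gas phase moves the barrier, counted from the separated molecules, by 0.5 kcal/mol: the two values count as about the same, and at B3LYP-D3(BJ)/def2-SVP, in electronic energy, the SMD (solvation model based on density) continuum model of acetonitrile in place of the gas phase moves the barrier, counted from the separated molecules, by 0.8 kcal/mol: the two values count as about the same. A second solvent comes under the same two models. At B3LYP-D3(BJ)/def2-SVP, in electronic energy, a conductor-like polarizable continuum model of toluene in place of the gas phase moves the barrier, counted from the separated molecules, by 0.3 kcal/mol: the two values count as about the same, and at B3LYP-D3(BJ)/def2-SVP, in electronic energy, the SMD (solvation model based on density) continuum model of toluene in place of the gas phase moves the barrier, counted from the separated molecules, by 0.9 kcal/mol: the two values count as about the same.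

Where does the path lead beyond the saddle point? The step has a reaction energy that comes to -16.7 kcal/mol between the minima at the two ends of the path, in electronic energy at B3LYP-D3(BJ)/def2-SVP in the gas phase. It also shows a reaction energy that comes to -18.8 kcal/mol between the minima at the two ends of the path, in electronic energy at ωB97M-V/def2-TZVP//B3LYP-D3(BJ)/def2-SVP in the gas phase.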